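What sits on the reacting atoms can be read straight off `[CH:4]#[N+:6][S-:9].C[C:1](C)=[CH:5]c1ccccc1Cl>>C[C:1]1(C)[S:9][N:6]=[CH:4][C@@H:5]1c1ccccc1Cl`: C4 carries one hydrogen, C1 carries two methyl groups, and C5 carries one hydrogen and a phenyl ring with a chlorine ortho to C5.

The step drawn here, read from left to right, is a 1,3-dipolar cycloaddition of a nitrile sulfide to an alkene.

The nitrile sulfide is the three-atom chain C4, N6, S9. C4 is triple-bonded to N6, N6 is singly bonded to S9, and the drawing puts a formal plus charge on N6 and a formal minus charge on S9. The hydrogen on C4 is the one substituent on this chain, and S9 is a terminal atom with nothing else attached. The alkene is trisubstituted, with C5-C1 as its double bond: both methyl groups stand on one carbon, the chlorophenyl ring on the other.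

Two bonds form, and nothing breaks outright. C4-C5 is a new bond: the carbon end of the chain joins the alkene carbon that bears the chlorophenyl ring. S9-C1 is the other new bond: the sulfur end joins the alkene carbon that bears the two methyl groups. C5-C1 drops to a single bond. C4-N6 is triple as drawn in the reactant and double as drawn in the product.

The product `C[C:1]1(C)[S:9][N:6]=[CH:4][C@@H:5]1c1ccccc1Cl` holds a five-membered ring with sulfur bonded to nitrogen and one carbon-nitrogen double bond, and the formal charges are gone. C1 is now a quaternary carbon bonded to sulfur, and C5 is a stereocentre, drawn with one configuration.

Both barriers count from the separated molecules, at B3LYP-D3(BJ)/def2-SVP in the gas phase, with geometries and harmonic frequencies of that level; in this class two molecules meet at the saddle point.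

Zero-point energy is what a molecule's vibrations keep at absolute zero; a barrier takes in its change from starting point to saddle point.

A correction of +1.1 kcal/mol leads from 4.6 kcal/mol in electronic energy to 5.7 kcal/mol with zero-point energy.

Four in five of 491 counted reactions of the class show a correction from +0.7 kcal/mol to +1.3 kcal/mol, median +1.0 kcal/mol.

A margin of 0.3 kcal/mol around the electronic barrier plus 1.0 kcal/mol took in at least four in five of these reactions: keep it for a further reaction.

This reaction's own sum, 5.6 kcal/mol, misses the computed 5.7 kcal/mol by 0.1 kcal/mol: inside the margin.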